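`CN1[CH2:6][CH:8]=[C:4](c2cccc(C(F)(F)F)c2)[CH2:5]1`

H6-H5 has to form, and H6-C6 and C5-H5 have to break, in the step `CN1[CH2:6][CH:8]=[C:4](c2cccc(C(F)(F)F)c2)[CH2:5]1>>Cn1[cH:6][cH:8][c:4](-c2cccc(C(F)(F)F)c2)[cH:5]1.[H][H]`. The step drawn here, read from left to right, is a loss of dihydrogen from a five-membered ring (a 1,4-elimination across the ring).

What is the molecule on the left? It is `CN1[CH2:6][CH:8]=[C:4](c2cccc(C(F)(F)F)c2)[CH2:5]1`, a five-membered ring of four carbons and one nitrogen, with a methyl group on the nitrogen. From the nitrogen the ring runs through C6, C8, C4 and C5 and back to the nitrogen. C8 and C4 are joined by the one double bond of the ring. C4 carries a phenyl ring, and that phenyl ring bears a trifluoromethyl group in the meta position.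

What stands at the two carbons that give up hydrogen? C6 is a methylene carbon bonded to the nitrogen and to C8, and H6 is one of its two hydrogens. C5 is a methylene carbon bonded to the nitrogen and to C4, and H5 is one of its two hydrogens. The neighbour C8 bears one hydrogen; the neighbour C4 bears none.

What is on the right? There are two molecules: the pyrrole `Cn1[cH:6][cH:8][c:4](-c2cccc(C(F)(F)F)c2)[cH:5]1`, in which C6 and C5 each hold one hydrogen, and dihydrogen, `[H][H]`.

Which bonds change on the way across? H6-C6 breaks, C5-H5 breaks, and H6-H5 forms between the two hydrogens. Inside the ring, C6-C8 rises to a double bond, C4-C5 rises to a double bond, and C8-C4 drops to a single bond.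

By reaction energy is meant the difference between the separate, relaxed molecules of the two sides; only the level of the energy changes: the geometries are those of B3LYP-D3(BJ)/def2-SVP; the energies are electronic, in the gas phase. This step's reaction energy reads 2.3 kcal/mol at B3LYP/def2-SVP and 4.2 kcal/mol at B3LYP-D3(BJ)/def2-SVP; the shift is +1.9 kcal/mol. For this class (210 counted steps), the median shift is +1.7 kcal/mol and eight of ten fall between +1.4 kcal/mol and +2.1 kcal/mol; among those counted, this step lies inside that span. With a further step of this class in hand, the reaction energy at B3LYP-D3(BJ)/def2-SVP is estimated as the one at B3LYP/def2-SVP plus 1.7 kcal/mol, with a margin of 0.4 kcal/mol, that span's farthest reach from its median; the margin is on the shift between the two levels alone, not on how accurate either level is. On this step: 2.3 kcal/mol plus 1.7 kcal/mol gives 4.0 kcal/mol, against 4.2 kcal/mol at B3LYP-D3(BJ)/def2-SVP, a gap of 0.2 kcal/mol, inside the margin.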